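By what sequence of bond changes, and over what barrier, does the step `C[N:8]=[C:9]=Nc1ccc(F)cc1.[O:2]=[CH:7][OH:1]>>C[NH:8]/[C:9](=N/c1ccc(F)cc1)[O:2][CH:7]=[O:1]` run?

C9 is the central carbon of the carbodiimide and carries two nitrogens: N8, which bears a methyl group, and a second nitrogen, which bears a para-fluorophenyl ring. On the acid, C7 carries one hydrogen, the doubly bonded O2 and the singly bonded O1, and O1 holds H1. The step drawn here, read from left to right, is an addition of a carboxylic acid to a carbodiimide over a ring of six, giving the O-acylisourea.

Comparing the two sides of the drawing, N8-H1 and C9-O2 form and O1-H1 breaks. In the drawn product, N8 carries the former H1 and the methyl group, C9 is joined to O2, and C7 holds a hydrogen, O2 and O1. As drawn, C7-O1 rises to a double bond. N8-C9 drops to a single bond. O2-C7 drops to a single bond. The nitrogen with the aryl ring stays doubly bonded to C9. What is open is where the transition state lies on the path, how high it stands, and in what sequence the bonds change.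

By bond order is meant the Wiberg bond order in the IAO basis. The level is B3LYP-D3(BJ)/def2-SVP in the gas phase, the energies are given in electronic energy and a barrier is counted from the complex of the two partners, unless something else is named.

The atoms to look at are H1, N8, O1, C9 and O2. The point at 25% of the stretch of the path in which the bonds change has an electronic energy at B3LYP-D3(BJ)/def2-SVP in the gas phase of 9.5 kcal/mol above the complex of the two partners, with 1.51 Å for N8-H1 (bond order 0.23), 2.30 Å for C9-O2 (0.07), 1.03 Å for O1-H1 (0.62).

Where does the transition state lie? 41% of the stretch of the path in which the bonds change lies before the transition state. How high does it stand? The climb to it comes out as a 15.2 kcal/mol barrier above the complex of the two partners, in electronic energy at B3LYP-D3(BJ)/def2-SVP in the gas phase. Beside it stands a 17.4 kcal/mol barrier above the complex of the two partners, in electronic energy at ωB97M-V/def2-TZVP//B3LYP-D3(BJ)/def2-SVP in the gas phase.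

How far have the forming and breaking bonds come at the transition state? At the transition state the three forming and breaking bonds stand, on average, at 48% of their change in bond order; under 40% counts as early and over 60% as late, so it is central; the per cent of the stretch measures something else, the place on the way.

Do the bonds change together or one after the other? Along the path O1-H1 and N8-H1 change together, and along the path N8-H1 changes before C9-O2. The path runs in one stage.

At which place on the stretch does each bond reach half of its change? N8-H1 reaches half of its change at 38% of the stretch of the path in which the bonds change, O1-H1 reaches half of its change at 38% of that stretch, and C9-O2 reaches half of its change at 63% of that stretch.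

What do N8-H1, C9-O2 and O1-H1 look like further on? The point at 75% of the stretch of the path in which the bonds change has an electronic energy at B3LYP-D3(BJ)/def2-SVP in the gas phase of 7.7 kcal/mol above the complex of the two partners, with 1.03 Å for N8-H1 (bond order 0.76), 1.72 Å for C9-O2 (0.59), 1.65 Å for O1-H1 (0.12). The path goes on beyond the point at 75% of that stretch: the energy there is still 13.9 kcal/mol above the minimum at the product end of the path. The calculation finds a reaction energy that comes to -6.2 kcal/mol between the minima at the two ends of the path, in electronic energy at B3LYP-D3(BJ)/def2-SVP in the gas phase.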